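Look at the two molecules and at the groups on and next to their reacting atoms: `C/[N:1]=[CH:2]/C.N=[C:9]=[O:4]>>[H]/N=[C:9]1/[O:4][CH:2](C)[N:1]1C`. In this step a carbon-nitrogen bond forms, a carbon-oxygen bond forms, a carbon-nitrogen double bond becomes a single bond and a carbon-oxygen double bond becomes a single bond; the steps of its class, steps that start from two molecules, taken from a public data set and computed anew, all share this pattern of bonds between the same elements. Of a structure only the changing bonds, and which of them have an atom in common, decide on membership; 9 non-hydrogen atoms is the largest member's size.

Now take the partners one at a time. What is `C/[CH:2]=[N:1]/C`? It is an imine: N1 carries a methyl group, and C2 carries a methyl group and one hydrogen. And `N=[C:9]=[O:4]`? That is isocyanic acid, a chain of three heavy atoms with C9 in the middle, doubly bonded to O4 and to a nitrogen that bears one hydrogen. O4 is the end of the chain and carries nothing else.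

Which bonds change, then? Two bonds form. The new bond N1-C9 joins the imine nitrogen to the central carbon of the acid, and the new bond C2-O4 joins the imine carbon to the oxygen. C2-N1 drops to a single bond, and C9-O4 drops to a single bond.

What is new in `[H]/N=[C:9]1/[O:4][CH:2](C)[N:1]1C`? It holds a four-membered ring of N1, C9, O4 and C2. C9 now bears N1 and O4 in the ring and the imino nitrogen outside it, and C2 now bears O4 along with N1, its methyl group and its hydrogen.

Gas phase, electronic energies, barriers from the separated molecules; the geometries come from B3LYP-D3(BJ)/def2-SVP. Between M06-2X/def2-TZVP and ωB97M-V/def2-TZVP this step's barrier moves by -2.2 kcal/mol: from 45.9 kcal/mol to 43.7 kcal/mol. For that change the class's median is -1.5 kcal/mol over 88 steps computed alike; eight of ten lie between -2.3 kcal/mol and -0.9 kcal/mol; this step lies inside that span. For a next step of this class computed alike, add the class's median to its barrier at M06-2X/def2-TZVP and allow 0.8 kcal/mol either way for the barrier at ωB97M-V/def2-TZVP: eight of ten or more of the counted steps lay inside. Left as it stands, this step's 45.9 kcal/mol at M06-2X/def2-TZVP lies 2.2 kcal/mol from its barrier at ωB97M-V/def2-TZVP; with the median added the sum reads 44.4 kcal/mol and misses by 0.7 kcal/mol: within the allowance. The 88 steps counted include this step.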